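`COC[N+:7]([B-:6](Cl)(Cl)[CH2:4][CH:9]=[CH2:8])=[CH2:2]>>COC[N:7]([B:6](Cl)Cl)[CH2:2][CH2:8][CH:9]=[CH2:4]`

`CC(C)(C)[N+:7]([B-:6](Cl)(Cl)[CH2:4][CH:9]=[CH2:8])=[CH2:2]>>CC(C)(C)[N:7]([B:6](Cl)Cl)[CH2:2][CH2:8][CH:9]=[CH2:4]`

Read from left to right, both reactions drawn here are of one class: each is a transfer of the allyl group from boron to the imine carbon within the adduct of an allylborane with an imine, over a ring of six, giving an aminoborane.

The two structures differ at one position: the group on N7 is a methoxymethyl group in the methoxymethyl member and a tert-butyl group in the tert-butyl member. The methoxymethyl group reaches N7 through a methylene carbon bonded to a methoxy oxygen; the tert-butyl group reaches it through a carbon bearing three methyl groups. Everything else in the two adducts is drawn alike. N7 carries a formal positive charge, with a double bond to the methylene carbon C2 and a single bond to B6. B6 carries a formal negative charge, two chlorines and the allyl group, which is attached through C4 and runs through C9 to the terminal carbon C8. In both reactions C8-C2 forms and C4-B6 breaks. C9-C4 rises to a double bond, C8-C9 drops to a single bond, and N7-C2 drops to a single bond. The varied group stands at neither end of the bond that forms or the bond that breaks: its atom N7 lies next to C2 and next to B6. In each product N7 and B6 bear no formal charge: N7 holds its group, B6 with the two chlorines, and a chain running C2, C8, C9, C4 that ends in a terminal alkene.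

Either member's barrier starts from the reactant at its lowest located minimum; both kinds of energy are computed on one set of geometries, optimised at B3LYP-D3(BJ)/def2-SVP, with the harmonic frequencies from there; which barrier is the lower is said only for gaps over 1.0 kcal/mol; every barrier below is computed at B3LYP-D3(BJ)/def2-SVP in the gas phase; for the free energies every molecule counts as an ideal gas at 1 atm and 298.15 K. The members are compared by their boat transition states, and the chair ones are left out. The methoxymethyl member's barrier stands at 13.1 kcal/mol and the tert-butyl member's at 16.1 kcal/mol in electronic energy; the gap is 3.0 kcal/mol, and the lower barrier is the methoxymethyl member's. The barriers in free energy are 14.3 kcal/mol for the methoxymethyl member and 17.4 kcal/mol for the tert-butyl member; between the two lies a gap of 3.1 kcal/mol, the methoxymethyl member being the lower. The change from electronic energy to free energy moves the methoxymethyl member's barrier by +1.2 kcal/mol and the tert-butyl member's by +1.3 kcal/mol; taken as the tert-butyl member's barrier less the methoxymethyl member's, the gap is +3.0 kcal/mol in electronic energy and +3.1 kcal/mol in free energy, a move of 0.1 kcal/mol. For the 101 pairs counted in this class, which 97 reactions make up, by size, the median move is 1.6 kcal/mol for a barrier and 0.3 kcal/mol for a gap, and eight gaps of ten move by 0.7 kcal/mol or less; of the 71 pairs whose gap is called in electronic energy, the order in free energy is the same in 64, the reverse in none and too close to call in 7; this pair is among those counted. If a further pair of this class is in question, the gap in free energy is usually found within 0.7 kcal/mol of the gap in electronic energy; a single barrier is another matter: its median move, 1.6 kcal/mol, is at least twice the gap's, 0.3 kcal/mol; none of these numbers says how accurate the harmonic treatment is. Worked on this pair: a move of 0.1 kcal/mol, within the allowance of 0.7 kcal/mol; and the order stands: the lower barrier is the methoxymethyl member's in electronic energy and in free energy.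

How often such an estimate holds was counted on some computed cases of the class; for further cases it may hold less often.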